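Here is the step on the board, as drawn: `CC(=O)[CH:6]=[N+:7]=[N-:9].c1coc([C:3]#[CH:1])n1>>CC(=O)[C@@H:6]1[N:7]=[N:9][C:3](c2ncco2)=[CH:1]1`.

The forecaster thought that the acetyl group would pull density from C6, and it reasoned that this would make the diazo carbon less nucleophilic. As drawn, from left to right, this step is a 1,3-dipolar cycloaddition of a diazo compound to an alkyne. Partner A is `CC(=O)[CH:6]=[N+:7]=[N-:9]`, which bears C6, N7 and N9, and partner B is `[CH:1]#[C:3]c1ncco1`, which bears C1 and C3.

We read the drawing together. Two bonds form, C6-C1 and N9-C3, and they close a ring of five atoms: C6, N7, N9, C3 and C1. C6-N7 drops to a single bond, and the triple bond between C3 and C1 appears as a double bond in the ring. The acetyl group stays on C6, and the oxazole ring stays on C3, while C1 carries a hydrogen.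

Back to the forecast. The forecaster reasoned that the oxazole ring on C3 would be electron-poor and would pull density out of the alkyne. It concluded that both partners would be deactivated in the same sense and that the electronic match would be only moderate. The forecaster inferred a barrier from that match and the deactivating acetyl group.

The forecaster argued that two pi bonds would be traded for two sigma bonds and a ring. It expected a strongly exothermic step, and it expected an early transition state with both forming bonds long relative to their final lengths. The forecaster thought that C6-C1 would carry the dominant orbital interaction. It expected that bond to be considerably more advanced than N9-C3. It pictured N9-C3 as stretched by the conjugating oxazole ring on C3. It guessed a distance for each of the two.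

Now we leave the forecast and go to the calculation, and we start at the saddle point. The calculation locates it with a single imaginary frequency of 473i cm-1. The reacting atoms form a ring of five atoms there, and the shape is s-trans: the carbonyl group on C6 has its oxygen on the side of its bond to C6 away from the double bond C6-N7.

How far apart are the atoms that must join? We take the carbon end. The optimised structure has a C6-C1 distance of 2.15 Å at the transition state. The forecast of 2.22 Å for C6-C1 is 0.07 Å longer than the calculated value and counts as a hit. At the nitrogen end we read an N9-C3 distance of 2.36 Å. The forecast of 2.60 Å for N9-C3 is 0.24 Å longer than the calculated value. For comparison we write the finished ring beside these: it has a C6-C1 distance of 1.49 Å at the product end of the path and an N9-C3 distance of 1.43 Å.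

Which of these two distances carries the motion across the saddle point? Of the stretching of the two forming bonds in the imaginary mode, C6-C1 makes up 66%.

Next we draw the frontier levels of the two molecules in two columns. The calculation places the HOMO of partner A at -6.9 eV at B3LYP-D3(BJ)/def2-SVP and the LUMO of partner A at -2.2 eV at B3LYP-D3(BJ)/def2-SVP. Beside them stand the HOMO of partner B at -6.8 eV at B3LYP-D3(BJ)/def2-SVP and the LUMO of partner B at -1.3 eV at B3LYP-D3(BJ)/def2-SVP. Reading across the columns, the gap from the HOMO of partner B to the LUMO of partner A at B3LYP-D3(BJ)/def2-SVP, 4.6 eV, is smaller than the gap from the HOMO of partner A to the LUMO of partner B at B3LYP-D3(BJ)/def2-SVP, 5.5 eV.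

Does charge cross between the molecules on the way up? We need our convention for that. Bond orders are Wiberg bond orders in the IAO basis and charges are IAO charges, at B3LYP-D3(BJ)/def2-SVP. Partner A has given up 0.11 e of charge at the transition state, and partner B has taken up 0.11 e of charge at the transition state.

Now the energies go on the board. What follows is electronic energy at M06-2X/def2-TZVP on geometries from B3LYP-D3(BJ)/def2-SVP in the gas phase wherever nothing else is named, with each barrier counted from the separated molecules. Over the whole step the calculation arrives at a reaction energy in electronic energy between the separate, relaxed molecules of the two sides at M06-2X/def2-TZVP//B3LYP-D3(BJ)/def2-SVP in the gas phase that comes to -46.3 kcal/mol. The climb to the saddle point comes out as a barrier of 18.2 kcal/mol in electronic energy above the separated molecules at M06-2X/def2-TZVP//B3LYP-D3(BJ)/def2-SVP in the gas phase. The blind forecast of 19.5 kcal/mol for the barrier in electronic energy above the separated molecules at M06-2X/def2-TZVP//B3LYP-D3(BJ)/def2-SVP in the gas phase lies 1.3 kcal/mol over the calculated value and counts as a hit.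

That leaves the look of the saddle point, and we go through it bond by bond. For the forming bonds we write down C6-C1 with a bond order of 0.34 at the transition state and N9-C3 with a bond order of 0.24. Next to them we set C6-N7 with a bond order of 1.25, C1-C3 with a bond order of 2.46 and N7-N9 with a bond order of 2.32. Measured against the whole path, C6-C1 stands at 33% of its change in bond order, and N9-C3 stands at 22% of its change in bond order. On average the two forming bonds stand at 28% of their change in bond order. The calculation also gives a synchronicity of 0.79 at the transition state. Along the path N9-C3 lags behind C6-C1. Along the path the bonds change in one stage.

Last comes the position of the saddle point on the path. The blind forecast that the transition state would be early holds: the saddle point is early.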